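A: How high a barrier stands in front of this step? `CC(=O)N1N=C(c2cc(O)cc(OC[CH:8]=[CH2:4])[c:5]2)C[C@@H]1c1cccc(O)c1>>CC(=O)N1N=C(c2cc(O)cc3[c:5]2[C@@H:8]([CH2:4])CO3)C[C@@H]1c1cccc(O)c1`

B: Start with the drawing. Which bonds change?

A: C5 is the aryl carbon with the open valence. The allyl group hangs on an oxygen, and that oxygen sits on a ring carbon next to C5. As drawn, one bond forms, C8-C5, and no bond breaks. C4-C8 falls to a single bond.

B: Which alkene carbon does C5 take, the inner or the outer one?

A: The inner one, C8, which carries the methylene group bound to oxygen. C4 is the terminal carbon, and in the product it is a methylene radical centre.

B: And the other neighbour of C5?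

A: That ring carbon carries a five-membered ring with two adjacent nitrogens, and an acetyl group sits on one of those nitrogens.

B: What kind of step is this, then?

A: The drawing shows a five-membered ring closure by an aryl radical on an allyl group.

B: How far apart are C8 and C5 at the transition state, and how long is C4-C8 there?

A: The computed structure has C8-C5 measuring 2.29 Å in the transition structure and a C4-C8 distance of 1.35 Å at the saddle.

B: What are the reference values for these two bonds?

A: The alkene carbons show C4-C8 measuring 1.32 Å at the reactant end of the path. The new centre shows C8-C5 measuring 1.52 Å in the path's last minimum and a C4-C8 distance of 1.49 Å at the end of the path.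

B: Now the energies.

A: For those, gas-phase electronic energy is meant, counted from the path's first minimum. A neural network potential named OrbMol v2 supplied both geometries and energies.

B: So, how high is it?

A: The calculation arrives at a barrier that comes to 2.5 kcal/mol. The barrier is that of one initial conformer.

B: And the balance of the whole step?

A: The step closes with a reaction energy of -33.9 kcal/mol from one end of the path to the other. The potential stands in for ωB97M-V in def2-TZVPD.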